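Start with what the drawing alone can vouch for. The reactant `Fc1ccc([C:8](=[CH2:1])/[CH:6]=[CH:2]\[CH3:5])cc1` carries a fluorine-bearing phenyl ring on C8. C8 is also joined by a double bond to the terminal methylene carbon C1 and by a single bond to C6. C6 is doubly bonded to C2, and C2 bears the methyl carbon C5, one of whose hydrogens is H5. The product `Fc1ccc(/[C:8]([CH3:1])=[CH:6]/[CH:2]=[CH2:5])cc1` has the same carbon chain, but the former H5 now sits on C1, which has become a methyl group on C8, and C5 has become a terminal methylene end.

Comparing the two drawings gives the list of changes. H5-C5 breaks. H5-C1 forms. C5-C2 rises to a double bond, and so does C6-C8. C2-C6 drops to a single bond, and so does C8-C1. One hydrogen travels from one end of a five-carbon chain to the other, and the double bonds shift along it.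

The drawings say nothing beyond that, so the open matters have to be put as questions. How many stages does the path have? Where on it does the transition state lie? How do the two bonds to H5 stand relative to each other at that point? How high is the barrier?

Two conventions must be fixed, or the numbers mean nothing. On energies: energies are given in electronic energy at B3LYP-D3(BJ)/def2-SVP in the gas phase, unless something else is named, and a barrier is counted from the minimum at the reactant end of the path. On bonding: charges are IAO charges and bond orders are Wiberg bond orders in the IAO basis.

Now walk the path from the reactant end, watching H5 and its two carbon partners. On the way up there is a point worth stopping at, where the thing to check is how H5 stands between C5 and C1: 26% into the stretch of the path in which the bonds change, the electronic energy at B3LYP-D3(BJ)/def2-SVP in the gas phase stands at 22.2 kcal/mol above the minimum at the reactant end of the path; H5-C1 is 1.77 Å long (bond order 0.13), H5-C5 is 1.14 Å long (0.81).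

The next thing to know is where the top is. In the calculation, the transition state lies at 49% of the stretch of the path in which the bonds change, and judged by how far the bond changes have come, the transition state is central. What of the two bonds to H5 there? The computed bond orders say that H5-C5 and H5-C1 are about equally far along at the transition state. As for the number of stages, the path has a single stage.

Past the top, the same two distances deserve a second look, now with attention on the partner that H5 is leaving. On the product side, 76% into the stretch of the path in which the bonds change, the electronic energy at B3LYP-D3(BJ)/def2-SVP in the gas phase stands at 20.7 kcal/mol above the minimum at the reactant end of the path; H5-C1 is 1.13 Å long (bond order 0.83), H5-C5 is 1.81 Å long (0.11).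

That leaves the height of the climb. The path itself has a barrier in electronic energy above the minimum at the reactant end of the path at B3LYP-D3(BJ)/def2-SVP in the gas phase that comes to 32.2 kcal/mol. A sceptic asks whether a second treatment of the energy on the same geometries returns the same figure, and that check yields a barrier in electronic energy above the minimum at the reactant end of the path at ωB97M-V/def2-TZVP//B3LYP-D3(BJ)/def2-SVP in the gas phase that comes to 36.9 kcal/mol.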